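Which carbon of `C#CCl` ends up on the acyl oxygen of `O=C=CC(=O)Cl`? Let us put labels on the board. The first molecule is `Cl[C:7]([CH:5]=[C:10]=[O:2])=[O:3]`: C7 carries a chlorine and a double bond to O3, C5 is its neighbour, and C10 is the ketene carbon with O2 on it. The second is `Cl[C:4]#[CH:9]`, with the chlorine on C4 and the hydrogen on C9. We read O3 and C10 as the two ends of a four-atom chain, and C4 and C9 as the two ends of a triple bond. Either pairing of those ends closes a six-membered ring.

One pairing we draw as `Cl[C:7]([CH:5]=[C:10]=[O:2])=[O:3].Cl[C:4]#[CH:9]>>Cl[c:7]1[cH:5][c:10](=[O:2])[c:4](Cl)[cH:9][o:3]1`. We call it the substituted carbon at ketene carbon path: O3-C9 forms, C10-C4 forms, and the ring that comes out is `O=c1cc(Cl)occ1Cl`. The other pairing is `Cl[C:7]([CH:5]=[C:10]=[O:2])=[O:3].Cl[C:4]#[CH:9]>>Cl[c:7]1[cH:5][c:10](=[O:2])[cH:9][c:4](Cl)[o:3]1`, the substituted carbon at acyl oxygen path: O3-C4 forms, C10-C9 forms, and the ring is `[O:2]=[c:10]1[cH:5][c:7](Cl)[o:3][c:4](Cl)[cH:9]1`. The rest of the board is shared. In the same step, on either path, C7-C5 rises to a double bond, O3-C7 and C5-C10 drop to single bonds, and C4-C9 drops to a double bond. The two products differ only in what C4 ends up bonded to: C10 in one ring, O3 in the other.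

One convention for the talk about bonds and charges: bond orders are Wiberg bond orders in the IAO basis and charges are IAO charges, at B3LYP-D3(BJ)/def2-SVP. Three questions are open. How far have the new bonds come when each path reaches its transition state? What barrier does each path have? And how does the charge on O3 compare between the two transition states?

We walk the substituted carbon at ketene carbon path up to its transition state. In the calculation, the two forming bonds have made 23% of their change in bond order on average at the transition state of the substituted carbon at ketene carbon path. The two carbons of the triple bond show C4 with a charge of -0.17 e and C9 with a charge of -0.05 e.

Now we make the same walk along the substituted carbon at acyl oxygen path. Here the two forming bonds have made 27% of their change in bond order on average at the transition state of the substituted carbon at acyl oxygen path. The optimised structure has C4 with a charge of 0.05 e and C9 with a charge of -0.23 e. Where along the way do these two structures sit? The transition state is early in both paths.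

Now we need energies on the board. Unless something else is named, an energy here is an electronic energy at ωB97M-V/def2-TZVP on geometries from B3LYP-D3(BJ)/def2-SVP in the gas phase, and a barrier is counted from the separated molecules. Setting the two paths next to each other, going from the substituted carbon at ketene carbon path to the substituted carbon at acyl oxygen path lowers the barrier in electronic energy above the separated molecules at ωB97M-V/def2-TZVP//B3LYP-D3(BJ)/def2-SVP in the gas phase by 4.5 kcal/mol, from 28.5 kcal/mol to 24.0 kcal/mol. The substituted carbon at acyl oxygen path is favoured over the substituted carbon at ketene carbon path, of the paths computed. Beside these stands a second pair of barriers: the barrier in electronic energy above the separated molecules at B3LYP-D3(BJ)/def2-SVP in the gas phase on the substituted carbon at acyl oxygen path, 16.2 kcal/mol, is lower than that on the substituted carbon at ketene carbon path, 20.8 kcal/mol. For the two ring products, the reaction energy in electronic energy between the separate, relaxed molecules of the two sides at ωB97M-V/def2-TZVP//B3LYP-D3(BJ)/def2-SVP in the gas phase on the substituted carbon at acyl oxygen path, -51.1 kcal/mol, is lower than that on the substituted carbon at ketene carbon path, -49.8 kcal/mol.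

Let us go through what differs at the two transition states, one question at a time. How evenly do the two new bonds share the change? The synchronicity at the transition state of the substituted carbon at acyl oxygen path, 0.28, is smaller than that at the transition state of the substituted carbon at ketene carbon path, 0.79. On the second path, which of O3-C4 and C10-C9 has come further? At the transition state of the substituted carbon at acyl oxygen path, O3-C4 is less advanced than C10-C9.

Next comes the ketene carbon, which takes a new carbon neighbour on both paths. The charge on C10 at the transition state of the substituted carbon at acyl oxygen path, 0.40 e, is more negative than that at the transition state of the substituted carbon at ketene carbon path, 0.43 e. Then we look at the acyl oxygen, which takes a new carbon neighbour on both paths too. The charge on O3 at the transition state of the substituted carbon at acyl oxygen path, -0.42 e, is more negative than that at the transition state of the substituted carbon at ketene carbon path, -0.38 e.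

Does the charge on O3 at the transition state go along with the barrier here?

In this pair the lower barrier in electronic energy above the separated molecules at ωB97M-V/def2-TZVP//B3LYP-D3(BJ)/def2-SVP in the gas phase goes with the more negative charge on O3 at the transition state.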